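`C[SiH:3](C)[O:4]/[CH:2]=[CH:6]\[C:5](C(F)(F)F)=[O:9]`

Si3 carries two methyl groups and a hydrogen and is bonded to O4, which stands on the alkene carbon C2. The double bond joins C2 to C6, and C6 is joined to C5, which bears the trifluoromethyl group and the carbonyl oxygen O9. The reaction as drawn is `C[SiH:3](C)[O:4]/[CH:2]=[CH:6]\[C:5](C(F)(F)F)=[O:9]>>C[SiH:3](C)[O:9]/[C:5](C(F)(F)F)=[CH:6]\[CH:2]=[O:4]`. The silyl group changes oxygen: the O9-Si3 bond forms and the O4-Si3 bond breaks. In the same step C5-C6 rises to a double bond and C2-O4 rises to a double bond, while O9-C5 drops to a single bond and C6-C2 drops to a single bond. On the right, the trifluoromethyl group and the silylated oxygen O9 share C5, and C2 carries a hydrogen and the carbonyl oxygen O4. The step drawn here, read from left to right, is a 1,5-shift of a silyl group between the two oxygens of a silyl enol ether of a 1,3-dicarbonyl compound.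

The saddle point and the minima on both sides were optimised at B3LYP-D3(BJ)/def2-SVP in the gas phase. Each further level named below is a single point on those geometries. How high is the barrier to moving Si3 from O4 to O9? What energy separates the two sides? How far do these two numbers differ from one level to the next?

Energies are given in electronic energy at B3LYP-D3(BJ)/def2-SVP in the gas phase, unless something else is named, and a barrier is counted from the reactant at its lowest located minimum. For the silyl transfer, the calculation gives a barrier in electronic energy above the reactant at its lowest located minimum at B3LYP-D3(BJ)/def2-SVP in the gas phase that comes to 10.0 kcal/mol. The step as a whole carries a reaction energy in electronic energy between the separate, relaxed molecules of the two sides at B3LYP-D3(BJ)/def2-SVP in the gas phase that comes to -0.5 kcal/mol.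

The next level to take up is a further single point on those geometries. The silyl transfer now comes out with a barrier in electronic energy above the reactant at its lowest located minimum at PBE0-D3(BJ)/def2-TZVP//B3LYP-D3(BJ)/def2-SVP in the gas phase that comes to 9.5 kcal/mol. The balance between the two sides is a reaction energy in electronic energy between the separate, relaxed molecules of the two sides at PBE0-D3(BJ)/def2-TZVP//B3LYP-D3(BJ)/def2-SVP in the gas phase that comes to 0.2 kcal/mol. Set against the geometry's own level, in electronic energy in the gas phase, the change from B3LYP-D3(BJ)/def2-SVP to PBE0-D3(BJ)/def2-TZVP//B3LYP-D3(BJ)/def2-SVP moves the barrier, counted from the reactant at its lowest located minimum, by 0.5 kcal/mol, which counts as about the same.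

Another functional and another basis set come next. Here the saddle point stands at a barrier in electronic energy above the reactant at its lowest located minimum at M06-2X/6-311+G(d,p)//B3LYP-D3(BJ)/def2-SVP in the gas phase that comes to 12.6 kcal/mol. Between the two sides lies a reaction energy in electronic energy between the separate, relaxed molecules of the two sides at M06-2X/6-311+G(d,p)//B3LYP-D3(BJ)/def2-SVP in the gas phase that comes to -0.6 kcal/mol. In electronic energy in the gas phase, the change from B3LYP-D3(BJ)/def2-SVP to M06-2X/6-311+G(d,p)//B3LYP-D3(BJ)/def2-SVP raises the barrier, counted from the reactant at its lowest located minimum, by 2.6 kcal/mol.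

Two levels remain, one functional with two basis sets. With the first basis set, the silyl transfer has a barrier in electronic energy above the reactant at its lowest located minimum at ωB97X-D/6-311+G(d,p)//B3LYP-D3(BJ)/def2-SVP in the gas phase that comes to 12.4 kcal/mol. The two sides are then linked by a reaction energy in electronic energy between the separate, relaxed molecules of the two sides at ωB97X-D/6-311+G(d,p)//B3LYP-D3(BJ)/def2-SVP in the gas phase that comes to -0.1 kcal/mol. In electronic energy in the gas phase, the change from B3LYP-D3(BJ)/def2-SVP to ωB97X-D/6-311+G(d,p)//B3LYP-D3(BJ)/def2-SVP raises the barrier, counted from the reactant at its lowest located minimum, by 2.4 kcal/mol. With the second basis set, the silyl transfer has a barrier in electronic energy above the reactant at its lowest located minimum at ωB97X-D/def2-TZVP//B3LYP-D3(BJ)/def2-SVP in the gas phase that comes to 11.8 kcal/mol. The step as a whole now carries a reaction energy in electronic energy between the separate, relaxed molecules of the two sides at ωB97X-D/def2-TZVP//B3LYP-D3(BJ)/def2-SVP in the gas phase that comes to -0.2 kcal/mol. In electronic energy in the gas phase, the change from B3LYP-D3(BJ)/def2-SVP to ωB97X-D/def2-TZVP//B3LYP-D3(BJ)/def2-SVP raises the barrier, counted from the reactant at its lowest located minimum, by 1.8 kcal/mol.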